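`O=C[C:1]1=[C:6](c2ccccc2)[CH2:3][S:7](=O)(=O)[CH2:4]1`

Two bonds have to break, C3-S7 and C4-S7, and both end at the sulfur atom S7: `O=C[C:1]1=[C:6](c2ccccc2)[CH2:3][S:7](=O)(=O)[CH2:4]1>>O=C[C:1]([C:6](c1ccccc1)=[CH2:3])=[CH2:4].O=[S:7]=O`. The step drawn here, read from left to right, is a cheletropic loss of sulfur dioxide from a 3-sulfolene to a diene. The reactant `O=C[C:1]1=[C:6](c2ccccc2)[CH2:3][S:7](=O)(=O)[CH2:4]1` holds a five-membered ring. Going round it from C1, the atoms are C6, C3, S7 and C4, and C4 is joined back to C1. C1 and C6 share the ring's double bond. C1 carries the formyl group and C6 the phenyl group. S7 carries two oxygen atoms, and C3 and C4 are methylene carbons. On the product side, S7 departs with its two oxygen atoms as `O=S=O`, and the four carbons C3, C6, C1 and C4 remain as a chain in the diene `[CH2:4]=[C:1](C=O)[C:6](=[CH2:3])c1ccccc1`. The formyl group stays on C1 and the phenyl group on C6. No pair of atoms that stands apart in the reactant becomes bonded in the products, so no new bond between separate atoms has to be made. The drawing also moves the double bonds: C3-C6 rises to a double bond, C1-C4 rises to a double bond, and C6-C1 drops to a single bond.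

The energy between the two ends has to come from the calculation. Throughout, barriers are counted from the minimum at the reactant end of the path; unless something else is named they are given in electronic energy, in the gas phase, at B3LYP-D3(BJ)/def2-SVP. For the bonds, the bond orders are of Wiberg's kind, in the IAO basis and the charges are IAO charges. The path has a single stage. The bonds to watch are the two at S7, C3-S7 and C4-S7: at 1% of the stretch of the path in which the bonds change the electronic energy at B3LYP-D3(BJ)/def2-SVP in the gas phase is 5.3 kcal/mol above the minimum at the reactant end of the path, with C3-S7 at 1.86 Å (bond order 0.71), C4-S7 at 1.88 Å (0.71). Where does the transition state lie? The transition state comes at 54% of the stretch of the path in which the bonds change. How far have the bond changes come at that point? Judged by how far the bond changes have come, the transition state is central. What lengths do C3-S7 and C4-S7 have there? At 54% of the stretch of the path in which the bonds change the electronic energy at B3LYP-D3(BJ)/def2-SVP in the gas phase is 21.3 kcal/mol above the minimum at the reactant end of the path, with C3-S7 at 2.26 Å (bond order 0.36), C4-S7 at 2.43 Å (0.29). How high is the transition state? The climb comes out as a 21.3 kcal/mol barrier in electronic energy above the minimum at the reactant end of the path at B3LYP-D3(BJ)/def2-SVP in the gas phase. Beside it stands a 35.5 kcal/mol barrier in electronic energy above the minimum at the reactant end of the path at ωB97M-V/def2-TZVP//B3LYP-D3(BJ)/def2-SVP in the gas phase. Look again at S7 and its contacts to C3 and C4: at 99% of the stretch of the path in which the bonds change the electronic energy at B3LYP-D3(BJ)/def2-SVP in the gas phase is 12.3 kcal/mol above the minimum at the reactant end of the path, with C3-S7 at 2.76 Å (bond order 0.08), C4-S7 at 2.89 Å (0.05). The point at 99% of that stretch is not the path's end: its energy stands 9.9 kcal/mol above the minimum at the product end of the path. Across the step, the calculation finds a reaction energy of 2.4 kcal/mol in electronic energy between the minima at the two ends of the path at B3LYP-D3(BJ)/def2-SVP in the gas phase. The def2-SVP basis is too small for the bonds of oxidised sulfur. With the geometries unchanged, a better level, ωB97M-V/def2-TZVP, gives this step a reaction energy of +15.6 kcal/mol.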